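I start with the drawing, `[H]/N=[CH:7]\[C:9](C)(C[N:4]=[O:1])[OH:5]`. C9 is a quaternary carbon. It carries a methyl group, the hydroxyl group O5-H5, the imine carbon C7 and a methylene group. That methylene group leads on to the nitroso group, N4 double-bonded to O1. C7 itself bears one hydrogen and is double-bonded to an imine nitrogen that keeps its own hydrogen.

Now the product, `[H]/N=[CH:7]\[N:4](C[C:9](C)=[O:5])[OH:1]`. C7 has left C9 and sits on N4. H5 has left O5 and sits on O1. I list the changes. N4-C7 forms. O1-H5 forms. C9-C7 breaks. O5-H5 breaks. C9-O5 rises to a double bond, so the old carbinol carbon becomes a ketone carbon. N4-O1 drops to a single bond, so the nitroso group becomes a hydroxylamine unit. The imine group is carried along as drawn, and the methylene group still links C9 to N4.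

I count the atoms that take part. At the saddle point the reacting atoms form a ring of six atoms. The saddle point and the minima on both sides were optimised at B3LYP-D3(BJ)/def2-SVP. The other levels are single points on those geometries.

I need a convention for the energies, and I fix it now: unless something else is named, an energy here is an electronic energy at B3LYP-D3(BJ)/def2-SVP in the gas phase, and a barrier is counted from the minimum at the reactant end of the path.

What is open? How much does the dispersion term do to this barrier? What does each of the other levels do to it? How high is the barrier at each level?

I take the dispersion term as my starting question. In the calculation, at B3LYP-D3(BJ)/def2-SVP, in electronic energy, the D3(BJ) dispersion term moves the barrier, counted from the minimum at the reactant end of the path, by 0.0 kcal/mol, which counts as about the same.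

Next comes the change of level, one level at a time. For this saddle point, going from B3LYP-D3(BJ)/def2-SVP to M06-2X/def2-TZVP//B3LYP-D3(BJ)/def2-SVP, in electronic energy in the gas phase, raises the barrier, counted from the minimum at the reactant end of the path, by 6.7 kcal/mol.

Then the remaining level. On the same geometries, going from B3LYP-D3(BJ)/def2-SVP to ωB97M-V/def2-TZVP//B3LYP-D3(BJ)/def2-SVP, in electronic energy in the gas phase, raises the barrier, counted from the minimum at the reactant end of the path, by 7.6 kcal/mol.

Now the barriers themselves, in that order of levels: with the saddle point and the minima on both sides kept as optimised at B3LYP-D3(BJ)/def2-SVP, the barrier in electronic energy above the minimum at the reactant end of the path in the gas phase comes to 37.4 kcal/mol at B3LYP-D3(BJ)/def2-SVP, 37.4 kcal/mol at B3LYP/def2-SVP, 44.1 kcal/mol at M06-2X/def2-TZVP and 45.0 kcal/mol at ωB97M-V/def2-TZVP.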